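`C[C:8]1(C)[CH:5]=[C:1](c2ccccc2)[CH:2]=[CH:6][S:7]1`

Two methyl groups sit on C8, the saturated ring carbon bonded to S7, and a phenyl group sits on C1, in the reaction `C[C:8]1(C)[CH:5]=[C:1](c2ccccc2)[CH:2]=[CH:6][S:7]1>>C[C:8](C)=[CH:5]/[C:1](c1ccccc1)=[CH:2]\[CH:6]=[S:7]`. As drawn, from left to right, this step is a six-electron ring opening of a 2H-thiopyran, in which the bond from sulfur to the saturated ring carbon breaks, to an open-chain thiocarbonyl compound with a cis middle double bond. The reactant is a six-membered ring of S7, C6, C2, C1, C5 and C8. Sulfur has two ring bonds, to C6 and C8, and carries no substituent. C5, C2 and C6 each carry one hydrogen, and C8 and C1 carry none. As drawn, the ring has two carbon-carbon double bonds, C5-C1 and C2-C6, joined through the C1-C2 single bond. C5 is the alkene carbon attached directly to C8, and C6 is the alkene carbon attached directly to S7. S7-C8 breaks, and S7 ends up bonded to C6 alone, at the end of an open chain. C5-C1 and C2-C6 each drop to a single bond. S7-C6, C8-C5 and C1-C2 each rise to a double bond, and the new chain has three double bonds in a row, with a carbon-sulfur double bond at one end and the dimethyl-substituted C8 at the other. Gas phase, electronic energies, barriers from the reactant at its lowest located minimum; the geometries come from B3LYP-D3(BJ)/def2-SVP. The barrier of this step: 23.4 kcal/mol at B3LYP-D3(BJ)/def2-SVP; 31.8 kcal/mol at ωB97M-V/def2-TZVP; the move, +8.4 kcal/mol. Computed alike, 290 steps of its class show a median move of +8.0 kcal/mol; eight of ten of those steps lie between +7.2 kcal/mol and +8.5 kcal/mol: this step lies inside that span. On a next step computed alike the B3LYP-D3(BJ)/def2-SVP barrier and the class's median together estimate the barrier that ωB97M-V/def2-TZVP would give, allowance 0.8 kcal/mol: no fewer than eight of ten counted steps lay within the allowance. Left as it stands, this step's 23.4 kcal/mol at B3LYP-D3(BJ)/def2-SVP lies 8.4 kcal/mol from its barrier at ωB97M-V/def2-TZVP; counting the median in, the sum is 31.4 kcal/mol, the distance 0.4 kcal/mol: within the allowance. This step is one of the 290 steps counted.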